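`COC(=O)[C:7](C#N)=[N+:4]=[N-:6].C[C:3]#[CH:2]`

An ester group and a cyano group sit on C7 of the diazo compound `COC(=O)[C:7](C#N)=[N+:4]=[N-:6]`, and C7 carries no hydrogen. A methyl group sits on C3 of the alkyne `C[C:3]#[CH:2]`, and C2, its other alkyne carbon, carries one hydrogen. The step as drawn is `COC(=O)[C:7](C#N)=[N+:4]=[N-:6].C[C:3]#[CH:2]>>COC(=O)[C@@:7]1(C#N)[N:4]=[N:6][CH:2]=[C:3]1C`. The step drawn here, read from left to right, is a 1,3-dipolar cycloaddition of a diazo compound to an alkyne.

What does each molecule bring to the step? The diazo compound brings a chain of three atoms, C7, N4 and N6, with double bonds drawn from C7 to N4 and from N4 to N6. N4 carries a formal positive charge and N6 a formal negative charge. The alkyne brings two atoms, C3 and C2, joined by a triple bond, and neither of them carries a formal charge.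

Which atom meets which? The two ends of the chain are C7 and N6. In the drawn product C7 is bonded to C3, the alkyne carbon with the methyl group, and N6 is bonded to C2, the alkyne carbon with the hydrogen.

Which bonds change? Two bonds form: C7-C3 and N6-C2. C7-N4 drops to a single bond. C3-C2 drops to a double bond. N4-N6 is drawn as a double bond on both sides of the arrow. No atom leaves: every atom of the two reactants stands in the product, and the formal charges on N4 and N6 are gone from the drawing.

What is new in the product? It is a ring of five atoms, closed by the two new bonds. In it C7 bears the ester group, the cyano group, N4 and C3, four different neighbours. C3 keeps its methyl group and C2 its hydrogen, while N4 and N6 carry nothing outside the ring.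

B3LYP-D3(BJ)/def2-SVP for energies, geometries and harmonic frequencies alike, ideal gases at 298.15 K and 1 atm each; in this class two molecules meet at the saddle point, and barriers count from the separated molecules. The Gibbs free energy of activation is the electronic barrier plus the changes in zero-point energy and thermal enthalpy, plus the entropy term, which is minus the temperature times the change in entropy. The barrier goes from 15.9 kcal/mol in electronic energy to 28.4 kcal/mol in free energy: by +12.5 kcal/mol. By itself the entropy term is +12.1 kcal/mol: two molecules that moved freely are one unit at the saddle point, and that motion is now vibration. Over 227 counted reactions of the class: a median of +12.8 kcal/mol, +11.6 kcal/mol to +14.4 kcal/mol for four in five; here it lies inside that range. Among these reactions a correction of +12.8 kcal/mol brought the electronic barrier to the one in free energy, within a margin of 1.6 kcal/mol, in at least four cases in five. For this reaction the sum is 28.7 kcal/mol, the computed barrier 28.4 kcal/mol: a gap of 0.3 kcal/mol, inside the margin.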